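`C=[C:4](C)[N:9](C)C.N[CH2:8]N`

C8-C4 has to form, H8-N9 has to form, C8-H8 has to break and N9-C4 has to break in the reaction `C=[C:4](C)[N:9](C)C.N[CH2:8]N>>C=[C:4](C)[CH:8](N)N.C[NH:9]C`. In this step a carbon-carbon bond forms, a hydrogen-nitrogen bond forms, a carbon-hydrogen bond breaks and a carbon-nitrogen bond breaks; the steps of its class, steps that start from two molecules, taken from a public data set and computed anew, all share this pattern of bonds between the same elements. In the steps of one class the same bonds change and the same ones share an atom; the members have at most 10 non-hydrogen atoms. The first reactant, `C=[C:4](C)[N:9](C)C`, is an enamine: a three-carbon alkene whose central carbon, C4, carries a methylene end through its double bond, a methyl group and the nitrogen N9. As drawn, C4 bears no hydrogen, and N9 is a tertiary amine nitrogen with two methyl groups besides C4. The second reactant, `N[CH2:8]N`, is methanediamine, in which the single carbon C8 bears two amino groups and two hydrogens, one of them H8. All species are drawn without formal charges. In this step C8-H8 breaks and H8-N9 forms, which moves H8 from carbon to nitrogen; N9-C4 breaks and C8-C4 forms, which exchanges the nitrogen on C4 for a carbon. Each reacting atom belongs to two of the changing bonds, and at the saddle point C4, N9, H8 and C8 form a ring of four atoms. In the product `C=[C:4](C)[CH:8](N)N`, C4 now bears C8, and C8 bears C4, two amino groups and one hydrogen. The other product, `C[NH:9]C`, is dimethylamine, with the former H8 now on N9. The geometries come from B3LYP-D3(BJ)/def2-SVP; the barriers, electronic energies in the gas phase, count from the separated molecules. The barrier of this step: 82.5 kcal/mol at B3LYP/def2-SVP; 73.7 kcal/mol at B3LYP-D3(BJ)/def2-SVP; the move, -8.8 kcal/mol. In its class, 130 steps computed alike, the same change comes to -6.1 kcal/mol in the median and to between -7.7 kcal/mol and -4.8 kcal/mol in eight of ten: this step lies under the lower end of that span. What carries over to a next step computed alike is the barrier at B3LYP/def2-SVP plus the class's median, with an allowance of 1.6 kcal/mol, as an estimate of the barrier at B3LYP-D3(BJ)/def2-SVP: the sum lay that near in eight of ten or more of the steps counted. Taken as it is, this step's barrier at B3LYP/def2-SVP misses the one at B3LYP-D3(BJ)/def2-SVP by 8.8 kcal/mol; adding the median gives 76.4 kcal/mol and leaves 2.7 kcal/mol: outside the allowance. The 130 steps counted include this step.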